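`C/[N:8]=[CH:5]/[O:9][C:6](=O)C1CCCC1`

A methyl group sits on N8, one hydrogen sits on C5, and a cyclopentane ring sits on C6 in the reaction as drawn: `C/[N:8]=[CH:5]/[O:9][C:6](=O)C1CCCC1>>C[N:8]([CH:5]=[O:9])[C:6](=O)C1CCCC1`. As drawn, from left to right, this step is a Mumm rearrangement. The reactant, `C/[N:8]=[CH:5]/[O:9][C:6](=O)C1CCCC1`, is one molecule with a chain of four reacting atoms: N8 is doubly bonded to C5, C5 is singly bonded to O9, and O9 is singly bonded to C6. C6 is the carbon of an acyl group, and besides O9 and the ring it holds a doubly bonded oxygen of its own. On the way to the product, O9-C6 breaks and N8-C6 forms, which hands the acyl group from oxygen to nitrogen. In the same step, C5-O9 rises to a double bond and C5-N8 drops to a single bond. The product, `C[N:8]([CH:5]=[O:9])[C:6](=O)C1CCCC1`, has N8 bearing three carbons: the methyl carbon, C5 and C6. C5 is now a formyl carbon, with its hydrogen and a double bond to O9. Measured from the reactant at its lowest located minimum, the two barriers share one level, B3LYP-D3(BJ)/def2-SVP in the gas phase, which also gave geometries and harmonic frequencies; in this class one molecule passes through the saddle point. To the electronic barrier is added the change in zero-point energy, the energy that a molecule's vibrations keep even at absolute zero. For this step the calculation gives 19.2 kcal/mol in electronic energy and 18.5 kcal/mol with zero-point energy: its correction is -0.7 kcal/mol. The corrections of 155 counted steps of the class have a median of -0.8 kcal/mol; four fifths lie from -1.1 kcal/mol to -0.6 kcal/mol; the step told here lies inside that range. With only the electronic barrier of a further step in hand: take off 0.8 kcal/mol, keep 0.3 kcal/mol as margin; at least four of five counted steps lay inside. Applied here the rule yields 18.4 kcal/mol, the calculation 18.5 kcal/mol; that leaves 0.1 kcal/mol, which is inside the margin.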